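`CN(C)C(=O)[C@H:5]([C:1](=[O:4])[O-:3])[N+:2](=O)[O-]`

In the reactant, C5 carries four substituents: a hydrogen, the carbonyl carbon of the dimethylamide group, the carboxylate carbon C1 and the nitro nitrogen N2. The carboxylate group and the nitro group thus sit on the same carbon, and the dimethylamide group stands next to them on C5. C1 is bonded to two oxygens, O3 by a single bond and with a negative formal charge, O4 by a double bond. N2 bears a positive formal charge, and of its two oxygens one is doubly bonded while the other carries a negative formal charge. The step as drawn is `CN(C)C(=O)[C@H:5]([C:1](=[O:4])[O-:3])[N+:2](=O)[O-]>>CN(C)C(=O)[CH:5]=[N+:2]([O-])[O-].[C:1](=[O:4])=[O:3]`. The step drawn here, read from left to right, is a loss of carbon dioxide from a nitroacetate anion.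

Comparing the two sides gives the bonds to follow. C1-C5 breaks. C1 leaves with O3 and O4 as `[O:4]=[C:1]=[O:3]`, and O3-C1 rises to a double bond. C5 keeps its hydrogen and the dimethylamide group, and C5-N2 rises to a double bond in `CN(C)C(=O)[CH:5]=[N+:2]([O-])[O-]`. Both oxygens on N2 carry a negative formal charge on that side of the arrow. The reactant is an anion as drawn. Of the two products, `CN(C)C(=O)[CH:5]=[N+:2]([O-])[O-]` is an anion and `[O:4]=[C:1]=[O:3]` is neutral. The energy along C1-C5 and the place of the highest point remain open.

For all that comes next, unless the sentence names something else, read every energy as electronic energy at B3LYP-D3(BJ)/ma-def2-SVP (with p functions on hydrogen) in a conductor-like polarizable continuum model of water and every barrier as measured from the minimum at the reactant end of the path; the geometries were optimised in that medium too. In the same way, by bond order is meant the Wiberg bond order in the IAO basis, by charge the IAO charge. C1-C5 is the bond to look at along the path. At 28% of the stretch of the path in which the bonds change, the electronic energy at B3LYP-D3(BJ)/ma-def2-SVP (with p functions on hydrogen) in a conductor-like polarizable continuum model of water is 8.7 kcal/mol above the minimum at the reactant end of the path, with C1-C5 at 1.84 Å (bond order 0.64). By which point has C1-C5 made half of its change? C1-C5 has made half of its change by 47% of the stretch of the path in which the bonds change. Where does the transition state lie? The transition state is reached at 60% of that stretch. How high is that saddle point? The climb comes out as a barrier of 13.0 kcal/mol above the minimum at the reactant end of the path, in electronic energy at B3LYP-D3(BJ)/ma-def2-SVP (with p functions on hydrogen) in a conductor-like polarizable continuum model of water, and as a barrier of 16.0 kcal/mol above the minimum at the reactant end of the path, in electronic energy at ωB97M-V/def2-TZVP//B3LYP-D3(BJ)/ma-def2-SVP (with p functions on hydrogen) in a conductor-like polarizable continuum model of water. How far has the bond change come at the transition state? Judged by how far the bond change has come at the transition state, 66% (under 40% early, over 60% late), the transition state is late; the per cent of the stretch says where it lies on the way, which is another measure. The path runs in one stage.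

Once more the atoms to look at are C1 and C5. At 74% of the stretch of the path in which the bonds change, the electronic energy at B3LYP-D3(BJ)/ma-def2-SVP (with p functions on hydrogen) in a conductor-like polarizable continuum model of water is 12.2 kcal/mol above the minimum at the reactant end of the path, with C1-C5 at 2.31 Å (bond order 0.16). From the point at 74% of that stretch the energy has 8.7 kcal/mol yet to fall to the minimum at the product end of the path. The step has a reaction energy of 3.5 kcal/mol between the minima at the two ends of the path, in electronic energy at B3LYP-D3(BJ)/ma-def2-SVP (with p functions on hydrogen) in a conductor-like polarizable continuum model of water.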